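`c1ccc([N-:3][N+:9]#[CH:5])cc1.C[C:2]#[C:6]c1ccoc1>>C[c:2]1[n:3](-c2ccccc2)[n:9][cH:5][c:6]1-c1ccoc1`

`Cl[C:5]#[N+:9][N-:3]c1ccccc1.C[C:2]#[C:6]c1ccoc1>>C[c:2]1[n:3](-c2ccccc2)[n:9][c:5](Cl)[c:6]1-c1ccoc1`

The two reactions drawn here belong to one class: read from left to right, each is a 1,3-dipolar cycloaddition of a nitrile imine to an alkyne.

The hydrogen member and the chloro member share one alkyne, in which a methyl group sits on C2, a furan ring sits on C6, and a triple bond joins C2 and C6. They also share the phenyl group on N3 of the dipole. This dipole is a chain of three atoms, N3, N9 and C5: N3 carries the formal negative charge, N9 carries the formal positive charge, and N9 is drawn with a triple bond to C5. In both members two bonds form, C5-C6 and N3-C2, and each joins one end of the dipole to one carbon of the alkyne. No bond is drawn as breaking. The triple bonds at C5-N9 and C6-C2 become bonds of the new ring, and the formal charges on N3 and N9 disappear. The one group that differs stands on C5: the hydrogen member has a hydrogen atom there, the chloro member a chlorine atom. C5 gains a bond in the reaction, so the changed group sits directly on a reacting atom. Each product is a pyrazole, a ring of five atoms running C2, N3, N9, C5, C6, with every substituent still on its original atom.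

Both levels use one set of geometries, optimised at B3LYP-D3(BJ)/def2-SVP; no lower barrier is named where the two lie within 1.0 kcal/mol; the kind of energy and the medium stay the same throughout: electronic energy, in the gas phase; either member's barrier starts from the separated molecules. The hydrogen member comes to a barrier of 7.4 kcal/mol at B3LYP-D3(BJ)/def2-SVP, the chloro member to one of 2.6 kcal/mol, a gap of 4.8 kcal/mol with the chloro member as the lower. At B3LYP-D3(BJ)/def2-TZVP the barrier is 9.4 kcal/mol for the hydrogen member and 5.1 kcal/mol for the chloro member; between the two lies a gap of 4.3 kcal/mol, the chloro member being the lower. With the change of level the hydrogen member's barrier moves by +2.0 kcal/mol and the chloro member's by +2.5 kcal/mol; the gap, the chloro member's barrier less the hydrogen member's, goes from -4.8 kcal/mol to -4.3 kcal/mol: a move of 0.5 kcal/mol. Among 59 counted pairs that 82 reactions of the class form, a single barrier moves by a median of 2.3 kcal/mol, the gap of a pair by a median of 0.3 kcal/mol, signs left aside; eight of ten gaps stay within 0.6 kcal/mol; the order that is called at B3LYP-D3(BJ)/def2-SVP, in 28 pairs, stands at B3LYP-D3(BJ)/def2-TZVP in 22, is turned round in none and is too close to call in 6; this pair is one of those counted. Where a further pair of the class comes in, the gap at B3LYP-D3(BJ)/def2-TZVP is usually found within 0.6 kcal/mol of the gap at B3LYP-D3(BJ)/def2-SVP; a single barrier is another matter: its median move, 2.3 kcal/mol, is at least twice the gap's, 0.3 kcal/mol; how true either level is lies outside these numbers. Worked on this pair: a move of 0.5 kcal/mol, within the allowance of 0.6 kcal/mol; the order of the two holds, with the chloro member the lower at B3LYP-D3(BJ)/def2-SVP as at B3LYP-D3(BJ)/def2-TZVP.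

How often such an estimate holds was counted on some computed cases of the class; for further cases it may hold less often.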